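You ask: how high is the barrier of this step, and how far does that number differ from level to level?

Look at the bonds in `CO[c:3]1o[cH:2][cH:5][cH:6]1.CN(C)C(=O)C[CH:1]=[O:7]>>CO[C@:3]12O[C@H:2]([CH:5]=[CH:6]1)[C@H:1](CC(=O)N(C)C)[O:7]2`: two bonds form, C2-C1 and C3-O7. In the same step C1-O7 drops to a single bond, C2-C5 drops to a single bond and C6-C3 drops to a single bond, and C5-C6 rises to a double bond. C3 carries the methoxy group, C1 carries the chain that ends in the dimethylamide group, and the ring oxygen of the left-hand molecule stays bonded to C2 and C3.

The step drawn here, read from left to right, is a hetero-Diels-Alder reaction of a diene with a heterodienophile.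

All the geometries come from one level: the saddle point and the minima on both sides were optimised at B3LYP-D3(BJ)/def2-SVP, and every other level here is a single point on those geometries. At the saddle point the reacting atoms form a ring of six atoms, and the shape is endo.

So the questions are open. How high does the saddle point stand above the two separated molecules? Where does the product lie relative to them? How far do those two numbers differ from one level to another?

What follows is electronic energy at B3LYP-D3(BJ)/def2-SVP in the gas phase, with each barrier counted from the separated molecules, wherever nothing else is named. For the step as drawn, the calculation gives a barrier that comes to 10.7 kcal/mol above the separated molecules, in electronic energy at B3LYP-D3(BJ)/def2-SVP in the gas phase. On the product side, the answer is a -2.5 kcal/mol reaction energy between the separate, relaxed molecules of the two sides, in electronic energy at B3LYP-D3(BJ)/def2-SVP in the gas phase.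

Take a change of basis set next. That single point yields a barrier that comes to 9.6 kcal/mol above the separated molecules, in electronic energy at B3LYP-D3(BJ)/6-31G(d)//B3LYP-D3(BJ)/def2-SVP in the gas phase. Its product side shows a -4.5 kcal/mol reaction energy between the separate, relaxed molecules of the two sides, in electronic energy at B3LYP-D3(BJ)/6-31G(d)//B3LYP-D3(BJ)/def2-SVP in the gas phase. Set against B3LYP-D3(BJ)/def2-SVP, B3LYP-D3(BJ)/6-31G(d)//B3LYP-D3(BJ)/def2-SVP lowers the barrier, counted from the separated molecules, by 1.1 kcal/mol; both barriers are in electronic energy in the gas phase.

Now come three single points with another functional and another basis set. The first of them brings a barrier that comes to 11.0 kcal/mol above the separated molecules, in electronic energy at PBE0-D3(BJ)/def2-TZVP//B3LYP-D3(BJ)/def2-SVP in the gas phase. Its product side shows a -6.4 kcal/mol reaction energy between the separate, relaxed molecules of the two sides, in electronic energy at PBE0-D3(BJ)/def2-TZVP//B3LYP-D3(BJ)/def2-SVP in the gas phase. Set against B3LYP-D3(BJ)/def2-SVP, PBE0-D3(BJ)/def2-TZVP//B3LYP-D3(BJ)/def2-SVP moves the barrier, counted from the separated molecules, by 0.3 kcal/mol: the two values count as about the same; both barriers are in electronic energy in the gas phase.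

The second brings a barrier that comes to 15.7 kcal/mol above the separated molecules, in electronic energy at M06-2X/def2-TZVP//B3LYP-D3(BJ)/def2-SVP in the gas phase. For the product side there is a -4.7 kcal/mol reaction energy between the separate, relaxed molecules of the two sides, in electronic energy at M06-2X/def2-TZVP//B3LYP-D3(BJ)/def2-SVP in the gas phase. Set against B3LYP-D3(BJ)/def2-SVP, M06-2X/def2-TZVP//B3LYP-D3(BJ)/def2-SVP raises the barrier, counted from the separated molecules, by 5.0 kcal/mol; both barriers are in electronic energy in the gas phase.

The third brings a barrier that comes to 13.4 kcal/mol above the separated molecules, in electronic energy at ωB97M-V/def2-TZVP//B3LYP-D3(BJ)/def2-SVP in the gas phase. Its product side carries a -7.2 kcal/mol reaction energy between the separate, relaxed molecules of the two sides, in electronic energy at ωB97M-V/def2-TZVP//B3LYP-D3(BJ)/def2-SVP in the gas phase. Set against B3LYP-D3(BJ)/def2-SVP, ωB97M-V/def2-TZVP//B3LYP-D3(BJ)/def2-SVP raises the barrier, counted from the separated molecules, by 2.7 kcal/mol; both barriers are in electronic energy in the gas phase.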